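`[BH3-:5][NH3+:6].C/[CH:3]=[N:1]/c1ccc(OC(F)(F)F)cc1`

The imine carbon C3 carries a methyl group and one hydrogen, and the imine nitrogen N1 carries a benzene ring whose para position holds a trifluoromethoxy group. In the other molecule, B5 and N6 are joined to each other and each has three hydrogens: H5 is one of those on B5, and H6 is one of those on N6. The step as drawn is `[BH3-:5][NH3+:6].C/[CH:3]=[N:1]/c1ccc(OC(F)(F)F)cc1>>[BH2:5][NH2:6].C[CH2:3][NH:1]c1ccc(OC(F)(F)F)cc1`. As drawn, from left to right, this step is a transfer of two hydrogens from an amine borane to an imine.

The left side has two molecules. The amine borane `[BH3-:5][NH3+:6]` has a formal negative charge on B5 and a formal positive charge on N6. The imine `C/[CH:3]=[N:1]/c1ccc(OC(F)(F)F)cc1` has a double bond between C3 and N1 and no formal charges. The right side also has two molecules. What remains of the amine borane is `[BH2:5][NH2:6]`: B5 and N6 each have two hydrogens, and neither atom bears a formal charge. The imine has become the amine `CCNc1ccc(OC(F)(F)F)cc1`.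

Two bonds form, H5-C3 and H6-N1. Two bonds break, B5-H5 and H6-N6. H5 passes from B5 to C3, and H6 passes from N6 to N1. C3-N1 drops to a single bond. C3 now holds two hydrogens, the former H5 being one of them, and N1 holds the former H6. The product nitrogen N1 therefore bears an ethyl group, the ring and one hydrogen.

Reaction energies are differences between the separate, relaxed molecules of the two sides; the two levels differ in how the energy is computed, not in the structures: the geometries are those of B3LYP-D3(BJ)/def2-SVP; all energies are electronic energies in the gas phase. For this step the calculation gives a reaction energy of -31.2 kcal/mol at M06-2X/def2-TZVP and of -29.7 kcal/mol at ωB97M-V/def2-TZVP; that is a shift of +1.5 kcal/mol. Within the class, over 127 counted steps, the shift has its median at +1.2 kcal/mol; +0.8 kcal/mol to +1.6 kcal/mol holds eight of ten; this step, one of those counted, lies inside that span. Given a further step of the class, the class's rule gives that step's reaction energy at ωB97M-V/def2-TZVP as the one at M06-2X/def2-TZVP plus 1.2 kcal/mol, with a margin of 0.4 kcal/mol, that span's farthest reach from its median; that margin is on the change of level alone. On this step: -31.2 kcal/mol plus 1.2 kcal/mol gives -30.0 kcal/mol; at ωB97M-V/def2-TZVP the calculation gives -29.7 kcal/mol, 0.3 kcal/mol away, inside the margin.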